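The question is which two products the four-membered ring of `O=[C:5]1[CH:8]=[C:3](c2ccccc2)[C@H:1]1C1CC1` can open to, and how high the barrier is on the way to each.

Start with the groups as drawn. The ring of the reactant has four atoms. They are C5, the carbonyl carbon, then C8, C3 and C1. The carbonyl oxygen sits on C5, and C5 is joined to both C8 and C1. C3 bears the phenyl group and is joined to C8 by the ring double bond. C1 bears a hydrogen and a cyclopropyl group, and it is a stereocentre.

Opening the ring means that the C5-C1 bond breaks. In the same step C5-C8 rises to a double bond, C3-C1 rises to a double bond, and C8-C3 drops to a single bond. C5 and C8 become the ketene end of an open chain, and the phenyl group stays on C3.

The two paths share this list of bonds. They part only in the geometry of the new C3-C1 double bond. The Z-alkene path leads to `O=[C:5]=[CH:8]/[C:3](=[CH:1]/C1CC1)c1ccccc1`, where the cyclopropyl group on C1 stands on the same side as the phenyl group on C3. The E-alkene path leads to `O=[C:5]=[CH:8]/[C:3](=[CH:1]\C1CC1)c1ccccc1`, where the cyclopropyl group stands on the same side as C8.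

The forecaster reasoned that the pair would be the two conrotatory openings of a cyclobutenone to a vinylketene. The forecaster inferred that the cyclopropyl group would swing outward on the Z-alkene path. It reasoned that the same group would swing inward toward the forming ketene on the E-alkene path. The forecaster thought that the character of the rotating group would decide the matter. It argued that the cyclopropyl group would be a strong electron donor through its bent ring bonds. The forecaster reasoned that such a donor should prefer to rotate outward. It reasoned that inward rotation would push the filled orbitals of the group into the electron-rich region of the breaking bond. Outward rotation should let the group overlap with the empty character developing at the terminus. A hydrogen was thought to take the inward position readily. The forecaster assumed that the phenyl group on C3 would influence both paths alike. The forecaster expected that the Z-alkene path would have the lower barrier, and it guessed a figure for the gap between the two.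

Unless something else is named, an energy here is an electronic energy at ωB97M-V/def2-TZVP on geometries from B3LYP-D3(BJ)/def2-SVP in the gas phase, and a barrier is counted from the reactant at its lowest located minimum. First the order of the two paths: the blind forecast that the Z-alkene path would have the lower barrier holds: the barrier in electronic energy above the reactant at its lowest located minimum at ωB97M-V/def2-TZVP//B3LYP-D3(BJ)/def2-SVP in the gas phase on the Z-alkene path, 26.8 kcal/mol, is lower than that on the E-alkene path, 31.2 kcal/mol. On the size of the separation, the blind forecast of 4.0 kcal/mol for the gap by which the Z-alkene path would lie below the other, both barriers taken in electronic energy above the reactant at its lowest located minimum at ωB97M-V/def2-TZVP//B3LYP-D3(BJ)/def2-SVP in the gas phase, came out 0.4 kcal/mol too small, which counts as a hit.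

Setting the two transition states side by side, the Z-alkene path is favoured over the E-alkene path, of the paths computed, and the barrier in electronic energy above the reactant at its lowest located minimum at ωB97M-V/def2-TZVP//B3LYP-D3(BJ)/def2-SVP in the gas phase of the Z-alkene path lies 4.4 kcal/mol below that of the E-alkene path. Turning to the two products, the reaction energy in electronic energy between the separate, relaxed molecules of the two sides at ωB97M-V/def2-TZVP//B3LYP-D3(BJ)/def2-SVP in the gas phase on the E-alkene path, 1.3 kcal/mol, and that on the Z-alkene path, 1.4 kcal/mol, are about the same.

The next question is how far the reaction has come at each transition state. By bond order is meant the Wiberg bond order in the IAO basis, by charge the IAO charge, at B3LYP-D3(BJ)/def2-SVP. The transition state is central in both paths. Looking at the atoms of the breaking bond, the two paths are about the same in the C5-C1 distance, the charge on C5 and the charge on C1, all at the transition state.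

A final look goes to the energies on the optimised geometries themselves, where the barrier in electronic energy above the reactant at its lowest located minimum at B3LYP-D3(BJ)/def2-SVP in the gas phase on the E-alkene path, 28.2 kcal/mol, is higher than that on the Z-alkene path, 23.7 kcal/mol.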